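`C[N+:3](C)([O-:7])[CH2:8][C:2]#[C:6]c1cc(F)cc(F)c1`

N3 carries two methyl groups, the oxygen O7 and the methylene carbon C8; as drawn, N3 bears a positive formal charge and O7 a negative one. C8 is joined to C2, C2 is triple-bonded to C6, and C6 carries a phenyl ring with two fluorine atoms. The step is drawn as `C[N+:3](C)([O-:7])[CH2:8][C:2]#[C:6]c1cc(F)cc(F)c1>>C[N:3](C)[O:7][C:6](c1cc(F)cc(F)c1)=[C:2]=[CH2:8]`. The step drawn here, read from left to right, is a [2,3] shift of propargylamine N-oxides to O-allenyl hydroxylamines. Reading the two sides against each other, C6-O7 forms and C8-N3 breaks. C2-C8 rises to a double bond, and C6-C2, drawn triple on the left, is drawn double on the right. In the product, O7 is bonded to C6 and to N3, N3 still has its two methyl groups, and C8 is a terminal methylene carbon. Neither atom of the former pair N3 and O7 shows a formal charge there.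

What stands open can be put as questions. How high is the saddle point between these two structures? If the geometries stay as they are and another method assigns the energies, what becomes of that figure? What does a change of medium do to it? And where does the step end?

A convention has to come first: unless the sentence names something else, read every energy as electronic energy at ωB97M-V/def2-TZVP on geometries from B3LYP-D3(BJ)/def2-SVP in the gas phase and every barrier as measured from the reactant at its lowest located minimum. The step faces a barrier that comes to 21.1 kcal/mol above the reactant at its lowest located minimum, in electronic energy at ωB97M-V/def2-TZVP//B3LYP-D3(BJ)/def2-SVP in the gas phase.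

That figure belongs to one choice of method, so the next move is to keep the structures and change the method alone. With the saddle point and the minima on both sides kept as optimised at B3LYP-D3(BJ)/def2-SVP, the barrier in electronic energy above the reactant at its lowest located minimum in the gas phase comes to 11.8 kcal/mol at B3LYP-D3(BJ)/def2-SVP, 22.8 kcal/mol at M06-2X/6-311+G(d,p), 23.7 kcal/mol at M06-2X/def2-TZVP, 21.0 kcal/mol at ωB97X-D/6-311+G(d,p) and 21.1 kcal/mol at ωB97M-V/def2-TZVP. Each of these methods can also be set against the one that produced the geometries. Taking them in turn, going from B3LYP-D3(BJ)/def2-SVP to M06-2X/6-311+G(d,p)//B3LYP-D3(BJ)/def2-SVP, in electronic energy in the gas phase, raises the barrier, counted from the reactant at its lowest located minimum, by 11.0 kcal/mol. In the second pairing, going from B3LYP-D3(BJ)/def2-SVP to M06-2X/def2-TZVP//B3LYP-D3(BJ)/def2-SVP, in electronic energy in the gas phase, raises the barrier, counted from the reactant at its lowest located minimum, by 11.9 kcal/mol. In the third pairing, going from B3LYP-D3(BJ)/def2-SVP to ωB97X-D/6-311+G(d,p)//B3LYP-D3(BJ)/def2-SVP, in electronic energy in the gas phase, raises the barrier, counted from the reactant at its lowest located minimum, by 9.2 kcal/mol.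

The medium comes last, with each of two solvents treated by two continuum models. One solvent goes first. At B3LYP-D3(BJ)/def2-SVP, in electronic energy, a conductor-like polarizable continuum model of acetonitrile in place of the gas phase raises the barrier, counted from the reactant at its lowest located minimum, by 4.3 kcal/mol, and at B3LYP-D3(BJ)/def2-SVP, in electronic energy, the SMD (solvation model based on density) continuum model of acetonitrile in place of the gas phase raises the barrier, counted from the reactant at its lowest located minimum, by 2.7 kcal/mol. Then comes the other solvent. At B3LYP-D3(BJ)/def2-SVP, in electronic energy, a conductor-like polarizable continuum model of toluene in place of the gas phase raises the barrier, counted from the reactant at its lowest located minimum, by 2.5 kcal/mol, and at B3LYP-D3(BJ)/def2-SVP, in electronic energy, the SMD (solvation model based on density) continuum model of toluene in place of the gas phase raises the barrier, counted from the reactant at its lowest located minimum, by 1.6 kcal/mol.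

There remains the end of the step, the product on the right of the drawing. The step has a reaction energy of -16.6 kcal/mol between the minima at the two ends of the path, in electronic energy at ωB97M-V/def2-TZVP//B3LYP-D3(BJ)/def2-SVP in the gas phase. It also shows a reaction energy of -23.1 kcal/mol between the minima at the two ends of the path, in electronic energy at B3LYP-D3(BJ)/def2-SVP in the gas phase.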